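Start with the bonds that have to be made and broken, and read them by their atom labels in this reaction: `C[N+:3]([CH-:5][C:9](C(F)(F)F)=[CH2:2])=[CH2:4]>>C[N:3]1[CH:5]=[C:9](C(F)(F)F)[CH2:2][CH2:4]1`. As drawn, from left to right, this step is a 1,5-electrocyclisation of a C-vinyl azomethine ylide.

Which bond has to be made? C4-C2 forms, between two carbons that share no bond on the left. Which bond has to be broken? Neither side of the drawing shows a bond that comes apart: the other three changes are changes of order. N3-C4 drops to a single bond, C9-C2 drops to a single bond, and C5-C9 rises to a double bond.

Now look at what sits at these atoms in the reactant. N3 carries the formal positive charge and a methyl group, and it is bonded to both C4 and C5. C4 is a methylene end, joined to N3 by a double bond. C5 carries one hydrogen and the formal negative charge, and it links N3 to C9. C9 carries the trifluoromethyl group and is joined by a double bond to C2, the other methylene end. How many atoms does the chain C4, N3, C5, C9, C2 hold? Five, so the new bond closes a five-membered ring.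

What is new in the product? The ring is new, and the molecule now has no formal charges. C2 and C4 are linked ring methylene groups, and the one ring double bond joins C5, with its hydrogen, to C9, with its trifluoromethyl group.

Counted from the reactant at its lowest located minimum: electronic energies, gas phase, geometries from B3LYP-D3(BJ)/def2-SVP throughout. At B3LYP/def2-SVP this step's barrier is 10.3 kcal/mol, at B3LYP-D3(BJ)/def2-SVP 9.8 kcal/mol: a move by -0.5 kcal/mol. Eight of ten of the 93 steps of its class computed alike show a move between -1.0 kcal/mol and +0.1 kcal/mol, with a median of -0.5 kcal/mol: this step lies inside that span. Between B3LYP/def2-SVP and B3LYP-D3(BJ)/def2-SVP the class's median move is small, -0.5 kcal/mol: on a next step of this class computed alike it is the allowance that counts: 0.6 kcal/mol around the barrier at B3LYP/def2-SVP with the median added, as in eight of ten or more of these steps. On this step itself 10.3 kcal/mol with the median added gives 9.8 kcal/mol, 0.0 kcal/mol from the 9.8 kcal/mol at B3LYP-D3(BJ)/def2-SVP: within that allowance; with nothing added the two barriers lie 0.5 kcal/mol apart; this step is one of the 93 steps counted.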